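`[Cu:5]<-1(<-[CH:2](Cc2c(OC)nc3nc(cn3c2C)C(c2ccccc2)=O)=[CH2:4]1)(<-[P:3](C(C)C)(C(C)C)C(C)C)[B:1]1OCCO1`

The fused core stays as it is through this step: a six-membered ring with two nitrogens, carrying a methoxy group and a methyl group, fused to a five-membered ring that carries a benzoyl group. The five-membered ring around B1, with its two oxygens and its ethylene bridge, also comes through whole.

Here is the step, with the labels I use below: `[Cu:5]<-1(<-[CH:2](Cc2c(OC)nc3nc(cn3c2C)C(c2ccccc2)=O)=[CH2:4]1)(<-[P:3](C(C)C)(C(C)C)C(C)C)[B:1]1OCCO1>>[Cu:5](<-[P:3](C(C)C)(C(C)C)C(C)C)[C@H:2](Cc1c(nc2n(cc(C(c3ccccc3)=O)n2)c1C)OC)[CH2:4][B:1]1OCCO1`

The drawing shows an insertion of an alkene into a copper-boron bond that leaves copper on the inner carbon.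

At the start Cu5 holds triisopropylphosphine and a boryl group.

The source of the energies and structures is OrbMol v2 (a neural network potential); OrbMol v2 imitates ωB97M-V/def2-TZVPD, and a small network trained at that level on like steps corrected both geometries and energies.

Beside those groups on Cu5 sits a terminal alkene, C2-C4, held side-on, and a methylene group links C2 to the six-membered ring of the core. In the drawn product, Cu5 sits on C2, which carries one hydrogen, the methylene link and C4, and a single configuration is drawn at that carbon. B1 now hangs from C4 as a cyclic boronate ester, while the phosphine stays on the metal.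

The drawing leaves some questions open, and I take them in turn. Which alkene carbon takes boron?

As drawn, C4-B1 forms, and Cu5-B1 and Cu5-C4 break.

The drawing fixed the direction of addition, the calculation did not choose it, and the direction that puts Cu5 on C4 is not part of this account.

Could the benzoyl ketone compete for the boryl copper?

No other reactive group of the molecule was tried.

Which spin state applies along the path?

All three points were calculated as singlets.

Does B1 leave the metal before the top, and does C4 go with it? Cu5-B1 is 2.05 Å both at the outset and at the top, and Cu5-C4 is 2.06 Å at the outset, 1.98 Å at the top and 2.87 Å at the finish.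

How does C2 follow on the metal?

Cu5-C2 runs from 2.17 Å at the outset to 2.02 Å at the top and to 1.97 Å at the finish.

Does the alkene survive as an alkene at the top?

At the top C2-C4 is 1.48 Å; it is 1.38 Å at the outset and 1.55 Å at the finish.

Does the phosphine hold its place on Cu5 throughout?

At the outset Cu5-P3 is 2.28 Å, at the top 2.19 Å, at the finish 2.23 Å.

What about the new bond itself?

No length is given for C4-B1 at the transition state, where the method is less sure.

At the finish C4-B1 is 1.56 Å.

Now for the energy profile of the step.

Gas-phase electronic energy is meant, counted from the first minimum.

The path passes over a saddle point 9.3 kcal/mol above the start.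

One initial conformer underlies the barrier.

The end lies 26.6 kcal/mol below the start, which leaves a barrier of 35.9 kcal/mol for the way back.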